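Consider the step as drawn: `CCC[N+:5](=[CH2:1])[C-:7](C(C)=O)[C:2](C)=[O:8]>>CCC[N:5]1[CH2:1][O:8][C:2](C)=[C:7]1C(C)=O`. The propyl group sits on N5, which is double-bonded to the methylene end C1 and carries the formal positive charge. Its neighbour C7 carries the formal negative charge and two acetyl groups. One of these acetyl groups supplies C2, with its methyl group, and the carbonyl oxygen O8; the other stays out of the bond changes as drawn. The new bond is C1-O8, which joins the methylene end to that oxygen. In the drawing, N5-C1 drops to a single bond, C2-O8 drops to a single bond, and C7-C2 rises to a double bond. The product has a five-membered ring holding one nitrogen and one oxygen, and neither formal charge remains.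

The step drawn here, read from left to right, is a ring closure of an acyl azomethine ylide to a 4-oxazoline.

The transition state of this closure has the carbonyl of the spectator acetyl group s-cis to the forming C7-C2 double bond. How high does it stand above the reactant? And since one saddle point can be quoted in several ways, which figure is meant by its barrier, and how far does that figure move when the level of theory or the medium is changed?

To fix the terms, barriers are counted from the reactant at its lowest located minimum; unless something else is named they are given in electronic energy, in the gas phase, at ωB97M-V/def2-TZVP//B3LYP-D3(BJ)/def2-SVP. On this footing the calculation finds a barrier of 1.4 kcal/mol in electronic energy above the reactant at its lowest located minimum at ωB97M-V/def2-TZVP//B3LYP-D3(BJ)/def2-SVP in the gas phase.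

Now the level of theory. With the saddle point and the minima on both sides kept as optimised at B3LYP-D3(BJ)/def2-SVP, the barrier in electronic energy above the reactant at its lowest located minimum in the gas phase comes to 1.8 kcal/mol at B3LYP-D3(BJ)/def2-SVP, 1.1 kcal/mol at B3LYP-D3(BJ)/6-31G(d), 1.4 kcal/mol at ωB97X-D/def2-SVP, 1.8 kcal/mol at ωB97X-D/def2-TZVP and 1.4 kcal/mol at ωB97M-V/def2-TZVP.

What does each change of level do to the figure at the level of the geometries themselves? In electronic energy in the gas phase, the change from B3LYP-D3(BJ)/def2-SVP to B3LYP-D3(BJ)/6-31G(d)//B3LYP-D3(BJ)/def2-SVP moves the barrier, counted from the reactant at its lowest located minimum, by 0.7 kcal/mol, which counts as about the same. For the next level, in electronic energy in the gas phase, the change from B3LYP-D3(BJ)/def2-SVP to ωB97X-D/def2-SVP//B3LYP-D3(BJ)/def2-SVP moves the barrier, counted from the reactant at its lowest located minimum, by 0.4 kcal/mol, which counts as about the same. Then, in electronic energy in the gas phase, the change from B3LYP-D3(BJ)/def2-SVP to ωB97X-D/def2-TZVP//B3LYP-D3(BJ)/def2-SVP moves the barrier, counted from the reactant at its lowest located minimum, by 0.0 kcal/mol, which counts as about the same.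

The medium comes last, with two continuum models for each of two solvents. Going from the gas phase to a conductor-like polarizable continuum model of acetonitrile at B3LYP-D3(BJ)/def2-SVP, in electronic energy, raises the barrier, counted from the reactant at its lowest located minimum, by 2.5 kcal/mol. With the second model of that solvent, going from the gas phase to the SMD (solvation model based on density) continuum model of acetonitrile at B3LYP-D3(BJ)/def2-SVP, in electronic energy, raises the barrier, counted from the reactant at its lowest located minimum, by 2.3 kcal/mol. Turning to the other solvent, going from the gas phase to a conductor-like polarizable continuum model of toluene at B3LYP-D3(BJ)/def2-SVP, in electronic energy, raises the barrier, counted from the reactant at its lowest located minimum, by 1.3 kcal/mol. With its second model, going from the gas phase to the SMD (solvation model based on density) continuum model of toluene at B3LYP-D3(BJ)/def2-SVP, in electronic energy, moves the barrier, counted from the reactant at its lowest located minimum, by 1.0 kcal/mol, which counts as about the same.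

Where does the step lead once the ring has closed? The path shows a reaction energy in electronic energy between the minima at the two ends of the path at B3LYP-D3(BJ)/def2-SVP in the gas phase that comes to -10.4 kcal/mol. The calculation also has a reaction energy in electronic energy between the minima at the two ends of the path at ωB97M-V/def2-TZVP//B3LYP-D3(BJ)/def2-SVP in the gas phase that comes to -14.6 kcal/mol.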